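`C[C:7](O/[N:1]=[C:9](/C)N)=[CH2:5]`

Take the ring of four atoms in which the bonds change here, C7, C5, C9 and N1, and find it in the reaction as drawn: `C[C:7](O/[N:1]=[C:9](/C)N)=[CH2:5]>>C[C@:7]12O[N:1]1[C@@:9](C)(N)[CH2:5]2`. On the left you have an open chain. C7 carries a methyl group, the oxygen and a double bond to the methylene carbon C5. From that oxygen you pass to N1, and N1 is double-bonded to C9, which bears a second methyl group and an amino group. Notice that C7 and N1 are linked through the oxygen alone, while C5 and C9 stand at the two outer ends of this chain.

Now read the right side, `C[C@:9]1(N)[CH2:5][C@@:7]2(C)O[N:1]12`. C9-C5 is a new bond, and C7-N1 is a new bond. C7-C5 drops to a single bond. C9-N1 drops to a single bond. The oxygen keeps both its neighbours, C7 and N1. Count the rings you get: C7, C5, C9 and N1 make a four-membered ring, C7, the oxygen and N1 make a three-membered ring, and the two rings share C7-N1. C7 keeps its methyl group and C9 keeps its methyl and amino groups, so both carbons end up with four single bonds.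

To follow this step along its path you need two conventions. Energies are given in electronic energy at B3LYP-D3(BJ)/def2-SVP in the gas phase, unless something else is named, and a barrier is counted from the minimum at the reactant end of the path. The bond orders are of Wiberg's kind, in the IAO basis and the charges are IAO charges.

You now have two new bonds to watch, C9-C5 and C7-N1, as you go from the reactant end towards the product end. Where does the transition state lie? The transition state comes at 36% of the stretch of the path in which the bonds change. Look at C9-C5 and C7-N1 there: at 36% of the stretch of the path in which the bonds change the electronic energy at B3LYP-D3(BJ)/def2-SVP in the gas phase is 76.4 kcal/mol above the minimum at the reactant end of the path, with C9-C5 at 2.36 Å (bond order 0.21), C7-N1 at 1.72 Å (0.47). How far have the bond changes come at that point? Judged by how far the bond changes have come, the transition state is early. How high is the barrier? The calculation gives a barrier in electronic energy above the minimum at the reactant end of the path at B3LYP-D3(BJ)/def2-SVP in the gas phase that comes to 76.4 kcal/mol. Beside it stands a barrier in electronic energy above the minimum at the reactant end of the path at ωB97M-V/def2-TZVP//B3LYP-D3(BJ)/def2-SVP in the gas phase that comes to 73.2 kcal/mol.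

Along the path the bonds change in one stage. Look again at C9-C5 and C7-N1: at 97% of the stretch of the path in which the bonds change the electronic energy at B3LYP-D3(BJ)/def2-SVP in the gas phase is 37.8 kcal/mol above the minimum at the reactant end of the path, with C9-C5 at 1.82 Å (bond order 0.84), C7-N1 at 1.46 Å (0.92). The point at 97% of that stretch is not the path's end: its energy stands 11.2 kcal/mol above the minimum at the product end of the path. This step has a reaction energy in electronic energy between the minima at the two ends of the path at B3LYP-D3(BJ)/def2-SVP in the gas phase that comes to 26.6 kcal/mol. On the same geometries the more reliable ωB97M-V/def2-TZVP gives this step a reaction energy of +18.9 kcal/mol.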